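The bonds to make and break come first, and for that I need the step written out with its labels: `c1coc(-c2cc[c:9]([N:3]=[N+:2]=[N-:8])[n:6]c2)n1>>c1coc(-c2cc[c:9]3[n:3][n:2][n:8][n:6]3c2)n1`. As drawn, from left to right, this step is an azide-tetrazole ring closure. N6-N8 is the one new bond I must make. I find no bond to break. Every link drawn on the left is still drawn on the right.

Now I read the left side atom by atom. C9 belongs to a six-membered ring and carries a chain of three nitrogens: N3, then N2, then N8. N2 bears the formal plus charge and N8 the formal minus charge. N6 is the ring nitrogen next to C9. Elsewhere on the six-membered ring sits a five-membered ring with one oxygen and one nitrogen, and that ring is drawn the same on both sides.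

Now the right side. The drawing has a new five-membered ring fused to the six-membered ring. I count neighbours to be sure. On the left, N8 has one neighbour and N6 has two. On the right, N8 has two and N6 has three. That is one new link, as I said. C9-N3 and N2-N8 are links on both sides.

I write down what I have to settle. Where on the path does the transition state lie? How high is it? Does the path pause at an intermediate? How far has N6-N8 come at the points I pick?

I fix my terms. Energies are given in electronic energy at B3LYP-D3(BJ)/def2-SVP in the gas phase, unless something else is named, and a barrier is counted from the minimum at the reactant end of the path. The bond orders are of Wiberg's kind, in the IAO basis and the charges are IAO charges.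

My eyes stay on the pair N6 and N8. I take a point on the way up. 26% into the stretch of the path in which the bonds change, the electronic energy at B3LYP-D3(BJ)/def2-SVP in the gas phase stands at 19.1 kcal/mol above the minimum at the reactant end of the path; N6-N8 is 2.20 Å long (bond order 0.23).

Now I go to the saddle point. The transition state lies at 48% of the stretch of the path in which the bonds change. Judged by how far the bond changes have come, the transition state is early. The height comes next. The saddle point carries a 20.8 kcal/mol barrier in electronic energy above the minimum at the reactant end of the path at B3LYP-D3(BJ)/def2-SVP in the gas phase. Beside it stands a 20.2 kcal/mol barrier in electronic energy above the minimum at the reactant end of the path at ωB97M-V/def2-TZVP//B3LYP-D3(BJ)/def2-SVP in the gas phase.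

I still want the midpoint of the new bond. N6-N8 is half changed at 60% of the stretch of the path in which the bonds change. Is there an intermediate anywhere along this stretch? The path has a single stage.

I look at the new bond one more time. 96% into the stretch of the path in which the bonds change, the electronic energy at B3LYP-D3(BJ)/def2-SVP in the gas phase stands at 7.3 kcal/mol above the minimum at the reactant end of the path; N6-N8 is 1.45 Å long (bond order 1.08). At 96% of that stretch the path is not yet at its end: the energy there lies 5.2 kcal/mol above the minimum at the product end of the path. The step has a reaction energy of 2.1 kcal/mol in electronic energy between the minima at the two ends of the path at B3LYP-D3(BJ)/def2-SVP in the gas phase. B3LYP-D3(BJ)/def2-SVP puts this step's reaction energy too high: on the same geometries ωB97M-V/def2-TZVP gives -3.7 kcal/mol. In electronic energy the step is therefore downhill, not uphill.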